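`[C:7](c1[o:3]ncc1)(=[O:2])[NH:6][c:4]1c(nc([s:5]1)-c1ccccc1)-c1ccccc1`

A: A thiazole carries a phenyl ring on each of two of its carbons, and its remaining carbon, C4, bonded to S5, holds the amide nitrogen N6. N6 bears H6 and joins the carbonyl carbon C7. C7 bears O2 and an isoxazole, attached through the ring carbon bonded to O3.

`[C:7](c1[o:3]ncc1)(=[O:2])[NH:6][c:4]1c(nc([s:5]1)-c1ccccc1)-c1ccccc1`

B: Which part turns?

A: The moving part is C7-N6. The motion is a turn around the carbon-nitrogen bond in an N-aryl amide.

B: Where do the figures come from?

A: The neural network potential OrbMol v2 yielded both energies and geometries.

B: The forecaster, given only the drawing and the motion, took the start for the familiar trans amide, well stabilised by a nearly flat contact between S5 and O2 and by a weak attraction between H6 and O3. At the end, the forecaster reasoned, both contacts were gone, the two rings crowded each other, and the phenyl beside C4 forced the thiazole to twist, which placed this cis form clearly above the start. The barrier, in that thinking, meant breaking the donation of the nitrogen lone pair into the carbonyl. The thiazole competed for that pair and eased the cost, while the electron-poor isoxazole strengthened the donation and the extra stabilisation of the start added height. The gas phase offered no relief, and the forecaster settled on a barrier of ordinary amide height. At the saddle point, the forecaster pictured the nitrogen turning pyramidal and C7-N6 stretching as it gave up its double-bond character.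

A: Now the calculation. The side of O2 is held by C4 at the start and by H6 at the end. At the start the torsion O2-C7-N6-H6 is about 180°, at the saddle point 65°, at the end about 0°. At the start the dihedral angle O2-C7-N6-C4 is about 0°, at the saddle point -61°, at the end about 180°.

B: How do the neighbours of the carbonyl sit at the top?

A: At the saddle point C4 and H6 straddle the carbonyl plane and lean toward O2.

B: And the axis?

A: At the transition state C7-N6 measures 1.44 Å; it is 1.36 Å at the start and 1.37 Å at the end. For the axis at the saddle point the forecast stood at 1.43 Å, 0.01 Å too short. C7-O2 is 1.21 Å at the start, 1.20 Å in the transition state and 1.21 Å at the end.

B: What happens at the nitrogen?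

A: The total of the bond angles around N6 reads about 335° at the saddle point, against 360° at the start and 360° at the end. The twist about N6-C4 (zero when flat) is about 85° at the start, about 75° at the saddle point and about 90° at the end. The guess of a nearly flat contact between S5 and O2 did not hold for this starting conformer.

B: And the contact between H6 and O3?

A: The distance H6···O3 goes from 2.3 Å through 3.4 Å at the saddle to 3.9 Å.

B: What do the energies say?

A: Gas-phase electronic energy is meant, measured from the starting form. The rotation climbs over a barrier of 17.4 kcal/mol. The path started from a single initial conformer. The guess for the barrier, 17.0 kcal/mol, was 0.4 kcal/mol too low. The end lies 3.5 kcal/mol above the start. That leaves 13.9 kcal/mol for the reverse step. On end minus start the forecaster gave 5.5 kcal/mol, which is 2.0 kcal/mol too high.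

B: What was the model trained to follow?

A: The potential approximates ωB97M-V with def2-TZVPD.

B: And the other route over the top?

A: Just one of the two ways over the top was calculated.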